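Looking at `CO[B:4](OC)[CH2:1][C:9](C(C)(C)C)=[O:2]>>CO[B:4](OC)[O:2][C:9](C(C)(C)C)=[CH2:1]`, the forecaster pictured boron sliding across a cyclic arrangement of B4, C1, C9 and O2.

As drawn, from left to right, this step is a 1,3-shift of boron from carbon to oxygen in an alpha-boryl ketone.

Reading the drawing for my own notes: B4 carries two methoxy groups and is bonded to the methylene carbon C1. C1 is joined to C9, which carries the tert-butyl group and the carbonyl oxygen O2. On the product side B4 is bonded to O2, and C1 has become a methylene end. Both methoxy groups stay on B4 throughout, and the tert-butyl group stays on C9. Drawn this way, B4-C1 breaks, B4-O2 forms, C9-O2 drops to a single bond and C1-C9 rises to a double bond.

The forecaster reasoned that the two methoxy groups would donate lone-pair density into the empty boron orbital. It reasoned that this would make boron a weaker electrophile toward O2. A dimethoxyboron group should then rearrange more slowly than a dialkylboron group would. The tert-butyl group on C9 was thought to give a mild push toward the transition state. The forecaster reasoned that the step should release energy because a boron-oxygen bond would be stronger than a boron-carbon bond. For the transition state it pictured boron roughly midway between its two partners. The forecaster expected B4-C1 to be stretched well past a normal bond length and B4-O2 to be still long. The forecaster reasoned that boron would travel a long arc with both bonds partial, so it judged the transition state to be central.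

Now the computed saddle point. It comes with a single imaginary frequency of 483i cm-1, and along the path the bonds change in one stage.

Take the bond that goes. B4 is held to C1 with a B4-C1 distance of 1.60 Å at the reactant end of the path, and the optimised transition state has a B4-C1 distance of 1.87 Å at the transition state. The forecast of 2.05 Å for B4-C1 is 0.18 Å longer than the calculated value.

Then the bond that comes. The optimised structure shows a B4-O2 distance of 1.59 Å. The forecast of 1.75 Å for B4-O2 is 0.16 Å longer than the calculated value. For reference, the path ends with a B4-O2 distance of 1.37 Å at the product end of the path.

Next the electronic side of the shift. By bond order is meant the Wiberg bond order in the IAO basis, by charge the IAO charge, at B3LYP-D3(BJ)/def2-SVP. Around boron the calculation has a B4-O2 bond order of 0.64 at the transition state beside a B4-C1 bond order of 0.52. In the backbone the transition state shows a C1-C9 bond order of 1.33 and a C9-O2 bond order of 1.31.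

Charges at the reacting atoms come next. For boron, the path opens with B4 with a charge of 0.50 e at the reactant end of the path and reaches B4 with a charge of 0.55 e at the transition state. For oxygen, the pair is O2 with a charge of -0.43 e at the reactant end of the path and O2 with a charge of -0.41 e at the transition state. For the methylene carbon, the pair is C1 with a charge of -0.46 e at the reactant end of the path and C1 with a charge of -0.44 e at the transition state.

B4-O2 makes up 31% of the stretching of the two forming and breaking bonds in the imaginary mode, and B4-C1 makes up 69% of the stretching of the two forming and breaking bonds in the imaginary mode. B4-O2 stands at 59% of its change in bond order at the transition state, and B4-C1 stands at 44% of its change in bond order. On average the two forming and breaking bonds stand at 52% of their change in bond order. As for where the saddle point stands on the path, the blind forecast that the transition state would be central holds: the transition state is central.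

Now the energies. What follows is electronic energy at ωB97M-V/def2-TZVP on geometries from B3LYP-D3(BJ)/def2-SVP in the gas phase wherever nothing else is named, with each barrier counted from the minimum at the reactant end of the path. The overall balance of the step is a reaction energy in electronic energy between the minima at the two ends of the path at ωB97M-V/def2-TZVP//B3LYP-D3(BJ)/def2-SVP in the gas phase that comes to -10.8 kcal/mol. The climb itself comes out as a barrier of 25.6 kcal/mol in electronic energy above the minimum at the reactant end of the path at ωB97M-V/def2-TZVP//B3LYP-D3(BJ)/def2-SVP in the gas phase. The blind forecast of 27.0 kcal/mol for the barrier in electronic energy above the minimum at the reactant end of the path at ωB97M-V/def2-TZVP//B3LYP-D3(BJ)/def2-SVP in the gas phase lies 1.4 kcal/mol over the calculated value and counts as a hit.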